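Six atoms make up the ring in which the bonds change, and the reaction as drawn shows them: `c1coc(/[CH:4]=[CH:9]/[CH:2]=[CH2:7])c1.C/[CH:6]=[CH:3]\C=O>>C[C@@H:6]1[C@@H:4](c2ccco2)[CH:9]=[CH:2][CH2:7][C@@H:3]1C=O`. The step drawn here, read from left to right, is a Diels-Alder reaction. The ring runs through C7, C2, C9 and C4 of the chain that carries the furan ring on C4, and through C6 and C3 of the partner, where C6 bears the methyl group and C3 the formyl group. C7-C3 and C4-C6 are the new bonds, and they close the ring. C7-C2, C9-C4 and C3-C6 each drop to a single bond, and C2-C9 rises to a double bond. The saddle point on this path is exo, with formyl as the reference group, and s-cis at the carbonyl group on C3.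

That leaves several open questions. How high does this saddle point stand? From what is its height counted? And how far does the number move when the level of theory changes while the geometries stay as they are?

What follows is electronic energy at ωB97M-V/def2-TZVP on geometries from B3LYP-D3(BJ)/def2-SVP in the gas phase, with each barrier counted from the separated molecules, wherever nothing else is named. This saddle point carries a barrier of 19.7 kcal/mol at ωB97M-V/def2-TZVP//B3LYP-D3(BJ)/def2-SVP in the gas phase, in electronic energy, above the separated molecules.

The separated molecules are one possible starting point. The two partners also form a complex, a minimum at the reactant end of the path, and that minimum is a starting point of its own. Counted from there, the same saddle point carries a barrier of 22.8 kcal/mol at ωB97M-V/def2-TZVP//B3LYP-D3(BJ)/def2-SVP in the gas phase, in electronic energy, above the complex of the two partners. How far apart do the two zeros lie at the level of the geometries? Counted from the complex of the two partners the barrier in electronic energy at B3LYP-D3(BJ)/def2-SVP in the gas phase is 4.7 kcal/mol higher than counted from the separated molecules. Keep basis-set superposition in mind: with a double-zeta basis, partners that sit close use each other's basis functions, so the complex and the saddle point both come out a few kcal/mol too low relative to the separated molecules.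

Now the zero stays with the separated molecules, the geometries stay fixed, and only the level of theory changes. The barrier in electronic energy above the separated molecules in the gas phase, always with the saddle point and the minima on both sides as optimised at B3LYP-D3(BJ)/def2-SVP, comes to 14.8 kcal/mol at B3LYP-D3(BJ)/def2-SVP, 18.8 kcal/mol at M06-2X/def2-TZVP, 19.6 kcal/mol at ωB97X-D/6-311+G(d,p), 21.2 kcal/mol at ωB97X-D/def2-TZVP and 19.7 kcal/mol at ωB97M-V/def2-TZVP. Each of these levels can also be set against the level of the geometries. For one functional, going from B3LYP-D3(BJ)/def2-SVP to M06-2X/def2-TZVP//B3LYP-D3(BJ)/def2-SVP, in electronic energy in the gas phase, raises the barrier, counted from the separated molecules, by 4.0 kcal/mol. For another, taken in two basis sets, going from B3LYP-D3(BJ)/def2-SVP to ωB97X-D/6-311+G(d,p)//B3LYP-D3(BJ)/def2-SVP, in electronic energy in the gas phase, raises the barrier, counted from the separated molecules, by 4.8 kcal/mol. In the second of those basis sets, going from B3LYP-D3(BJ)/def2-SVP to ωB97X-D/def2-TZVP//B3LYP-D3(BJ)/def2-SVP, in electronic energy in the gas phase, raises the barrier, counted from the separated molecules, by 6.4 kcal/mol.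

Where does the step lead? The path ends at the six-membered ring of `C[C@@H:6]1[C@@H:4](c2ccco2)[CH:9]=[CH:2][CH2:7][C@@H:3]1C=O`, with the double bond now at C2-C9. The calculation finds a reaction energy of -38.0 kcal/mol at ωB97M-V/def2-TZVP//B3LYP-D3(BJ)/def2-SVP in the gas phase, in electronic energy, between the minima at the two ends of the path. The geometry's own level gives a reaction energy of -30.5 kcal/mol at B3LYP-D3(BJ)/def2-SVP in the gas phase, in electronic energy, between the minima at the two ends of the path.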